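`C[C:7](/[N:6]=[C:9](\C)O)=[CH:5]/N`

One bond has to be made in this step, and three others have to adjust to it. C9-C5 forms, joining the carbon that bears the hydroxyl and a methyl group to the carbon that bears the amino group. In the open chain `C[C:7](/[N:6]=[C:9](\C)O)=[CH:5]/N` these two atoms stand at the ends of a sequence of four, C5, C7, N6 and C9, with a double bond drawn between C5 and C7 and another between N6 and C9. In the product `C[C:7]1=[N:6][C:9](C)(O)[CH:5]1N` the drawn double bonds have moved. C7-C5 drops to a single bond. C7-N6 rises to a double bond. C9-N6 drops to a single bond. No bond is broken outright, and no atom leaves the chain. At the saddle point the reacting atoms form a ring of four atoms, made up of the four centres just named.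

The saddle point and the minima on both sides of it were optimised at B3LYP-D3(BJ)/def2-SVP in the gas phase. Every other level discussed below enters as a single point on those geometries. What a reader of a single quoted value needs to know is how much that value depends on the level attached to it. How high is the climb to this four-centre closure? Which way does the barrier move when the dispersion term is left out, and which way when both the density functional and the basis set are exchanged? The case allows these questions to be put for three further levels and for this one saddle point, and it shows nothing beyond that.

For the convention, energies are given in electronic energy at B3LYP-D3(BJ)/def2-SVP in the gas phase, unless something else is named, and a barrier is counted from the minimum at the reactant end of the path.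

The shifts come ahead of the absolute values, with the levels taken in the order of their names. For the closest relative of the geometry's own level the calculation finds that, in electronic energy in the gas phase, the change from B3LYP-D3(BJ)/def2-SVP to B3LYP/def2-SVP//B3LYP-D3(BJ)/def2-SVP moves the barrier, counted from the minimum at the reactant end of the path, by 0.1 kcal/mol, which counts as about the same. For the next level the calculation finds that, in electronic energy in the gas phase, the change from B3LYP-D3(BJ)/def2-SVP to M06-2X/def2-TZVP//B3LYP-D3(BJ)/def2-SVP raises the barrier, counted from the minimum at the reactant end of the path, by 1.2 kcal/mol. For the remaining level, in electronic energy in the gas phase, the change from B3LYP-D3(BJ)/def2-SVP to ωB97M-V/def2-TZVP//B3LYP-D3(BJ)/def2-SVP lowers the barrier, counted from the minimum at the reactant end of the path, by 1.3 kcal/mol.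

With the shifts in place, the absolute values can be set side by side in the same order: according to the calculations, the barrier in electronic energy above the minimum at the reactant end of the path in the gas phase, always with the saddle point and the minima on both sides as optimised at B3LYP-D3(BJ)/def2-SVP, comes to 53.0 kcal/mol at B3LYP-D3(BJ)/def2-SVP, 52.9 kcal/mol at B3LYP/def2-SVP, 54.1 kcal/mol at M06-2X/def2-TZVP and 51.7 kcal/mol at ωB97M-V/def2-TZVP.

The other open question concerns the two ends of the path: where does the closed product lie relative to the open chain? At the geometry's own level the calculation gives a reaction energy of 21.8 kcal/mol in electronic energy between the minima at the two ends of the path at B3LYP-D3(BJ)/def2-SVP in the gas phase. With the dispersion term left out it gives a reaction energy of 21.2 kcal/mol in electronic energy between the minima at the two ends of the path at B3LYP/def2-SVP//B3LYP-D3(BJ)/def2-SVP in the gas phase. The third level yields a reaction energy of 18.2 kcal/mol in electronic energy between the minima at the two ends of the path at M06-2X/def2-TZVP//B3LYP-D3(BJ)/def2-SVP in the gas phase. The fourth yields a reaction energy of 15.3 kcal/mol in electronic energy between the minima at the two ends of the path at ωB97M-V/def2-TZVP//B3LYP-D3(BJ)/def2-SVP in the gas phase.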